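`O=C1CC[N+:2](=[CH2:7])[N-:4]1.C1CC([CH:9]=[CH2:6])C1`

Let us put the dipole on the board, `O=C1CC[N+:2](=[CH2:7])[N-:4]1`, and read what sits around its reacting atoms. C7 is a bare methylene double-bonded to the positively charged N2. N4 carries the negative charge, with the ring carbonyl right beside it. This partner is the same in all four members.

The alkene partner always has a terminal methylene, C6, and the group that varies sits on C9. In the cyclobutyl member, `C1CC([CH:9]=[CH2:6])C1`, C9 carries a ring carbon with two ring neighbours. In the propyl member, `CCC[CH:9]=[CH2:6]`, C9 carries the methylene of an open chain. These two attach through carbon. In the dimethoxyboryl member, `COB(OC)[CH:9]=[CH2:6]`, boron sits on C9, with two methoxy groups on the boron. In the isopropoxy member, `CC(C)O[CH:9]=[CH2:6]`, an oxygen sits on C9.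

Written out for the cyclobutyl member, the reaction is `O=C1CC[N+:2](=[CH2:7])[N-:4]1.C1CC([CH:9]=[CH2:6])C1>>O=C1CC[N:2]2[CH2:7][C@@H:9](C3CCC3)[CH2:6][N:4]12`. Two bonds form, C7-C9 and N4-C6. C7-N2 drops to a single bond, and C9-C6 drops to a single bond as well. The product, `O=C1CCN2C[C@@H](C3CCC3)CN12`, holds two five-membered rings that share a nitrogen-nitrogen bond.

The forecaster reasoned that boron would keep an empty p orbital open to charge developing at C9. It expected that the dimethoxyboryl member would have the lowest barrier. The forecaster judged that propyl and cyclobutyl would have little electronic effect. It thought that a group branched at the carbon bonded to C9 would push harder against the dipole, and that propyl would lie below cyclobutyl. The forecaster argued that the isopropoxy group would give a mismatched arrangement, with the oxygen-bearing C9 bonding to the electrophilic C7. It expected that the isopropoxy member would have the highest barrier.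

Now we fix our ground: the setting, unless another is named: electronic energy, ωB97M-V/def2-TZVP//B3LYP-D3(BJ)/def2-SVP, the gas phase, with a barrier measured from the separated molecules. The members are compared by their endo transition states, and the exo ones are left out.

The blind forecast that the barriers would rise in the order the dimethoxyboryl member, the propyl member, the cyclobutyl member and the isopropoxy member does not hold: in rising order of the barrier in electronic energy above the separated molecules at ωB97M-V/def2-TZVP//B3LYP-D3(BJ)/def2-SVP in the gas phase: the dimethoxyboryl member, 4.5 kcal/mol; the cyclobutyl member, 10.7 kcal/mol; the propyl member, 11.9 kcal/mol; the isopropoxy member, 14.1 kcal/mol. Across the series we have a range of 9.6 kcal/mol between the lowest and the highest value of the barrier in electronic energy above the separated molecules at ωB97M-V/def2-TZVP//B3LYP-D3(BJ)/def2-SVP in the gas phase in the series.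

Now the reaction energies. In rising order of the reaction energy in electronic energy between the separate, relaxed molecules of the two sides at ωB97M-V/def2-TZVP//B3LYP-D3(BJ)/def2-SVP in the gas phase: the cyclobutyl member, -45.4 kcal/mol, and the propyl member, -45.2 kcal/mol, about the same; the dimethoxyboryl member, -43.8 kcal/mol; the isopropoxy member, -41.7 kcal/mol. Does the reaction energy go along with the barrier here?

Among the four members, in three of the five pairs that differ in both, the lower barrier in electronic energy above the separated molecules at ωB97M-V/def2-TZVP//B3LYP-D3(BJ)/def2-SVP in the gas phase goes with the lower reaction energy between the separate, relaxed molecules of the two sides, in the other two with the higher: the two do not go one way together; in one further pair the barrier differs though the reaction energy does not.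

Next come the transition states themselves. Bond orders are Wiberg bond orders in the IAO basis, at B3LYP-D3(BJ)/def2-SVP. The transition state is early in all four members. How evenly do the two forming bonds change? In rising order of the synchronicity at the transition state: the isopropoxy member, 0.86, and the propyl member, 0.87, and the cyclobutyl member, 0.89, about the same; the dimethoxyboryl member, 0.96. At the transition state of the dimethoxyboryl member, N4-C6 and C7-C9 are about equally far along. Here the two forming bonds have made 38% of their change in bond order on average at the transition state of the dimethoxyboryl member.

Now we look at the distances themselves. In rising order of the length of N4-C6 at the transition state: the dimethoxyboryl member, 2.09 Å; the cyclobutyl member, 2.22 Å, and the isopropoxy member, 2.24 Å, and the propyl member, 2.25 Å, about the same. At the bond to the carbon that carries the group, in rising order of the length of C7-C9 at the transition state: the isopropoxy member, 2.11 Å; the propyl member, 2.15 Å, and the cyclobutyl member, 2.16 Å, about the same; the dimethoxyboryl member, 2.24 Å. Does the C7-C9 distance at the transition state go along with the barrier?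

Among the four members, in every pair that differs in both, the lower barrier in electronic energy above the separated molecules at ωB97M-V/def2-TZVP//B3LYP-D3(BJ)/def2-SVP in the gas phase goes with the longer C7-C9 distance at the transition state; in one further pair the barrier differs though that distance does not.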